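`CS(=O)(=O)[C:7]([CH:4]=[CH2:2])=[CH2:6].N#C[C:8]#[C:5]C#N>>CS(=O)(=O)[C:7]1=[CH:4][CH2:2][C:8](C#N)=[C:5](C#N)[CH2:6]1`

`C1CC1[C:7]([CH:4]=[CH2:2])=[CH2:6].N#C[C:8]#[C:5]C#N>>N#C[C:8]1=[C:5](C#N)[CH2:6][C:7](C2CC2)=[CH:4][CH2:2]1`

The two reactions drawn here belong to one class: read from left to right, each is a Diels-Alder reaction with an alkyne as the dienophile.

The single change between the two structures is the group on C7: a methylsulfonyl group in the methylsulfonyl member, a cyclopropyl group in the cyclopropyl member. In the methylsulfonyl member, sulfur joins C7 and carries two oxygens and a methyl group; in the cyclopropyl member, one carbon of a three-carbon ring joins C7. Everything else is shared. The diene is the four-carbon chain C2, C4, C7, C6, with double bonds C2-C4 and C7-C6, and C2 and C6 are its two methylene ends. The alkyne has a triple bond C8-C5 and a cyano group on each of C8 and C5. Two bonds form, C2-C8 and C6-C5, and no bond breaks outright. C2-C4 drops to a single bond, as does C7-C6, C4-C7 rises to a double bond, and C8-C5 drops to a double bond. The changed group stands on an inner carbon of the diene: C7 makes no new bond to the alkyne, and it is bonded directly to C6, which does. Each product is a six-membered ring of C2, C4, C7, C6, C5 and C8, with double bonds C4-C7 and C8-C5, the cyano groups on C8 and C5, and the varied group on C7.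

The kind of energy and the level stay the same throughout: electronic energy, at B3LYP-D3(BJ)/def2-SVP; the energies in both media rest on the geometries optimised in the gas phase; which barrier is the lower is said only for gaps over 1.0 kcal/mol; for either member a barrier is the height above the separated molecules. In the gas phase the calculation gives 11.7 kcal/mol for the methylsulfonyl member and 8.8 kcal/mol for the cyclopropyl member: the cyclopropyl member has the lower barrier, by 2.9 kcal/mol. In a conductor-like polarizable continuum model of toluene, the methylsulfonyl member has a barrier of 10.1 kcal/mol and the cyclopropyl member one of 7.2 kcal/mol; between the two lies a gap of 2.9 kcal/mol, the cyclopropyl member being the lower. From the gas phase to the conductor-like model of toluene the methylsulfonyl member's barrier moves by -1.6 kcal/mol and the cyclopropyl member's by -1.6 kcal/mol; the gap, the cyclopropyl member's barrier less the methylsulfonyl member's, stays at -2.9 kcal/mol: unchanged to the tenth. Across 66 counted pairs of 88 reactions in this class, the median size of a barrier's move is 0.6 kcal/mol, that of a gap's move 0.2 kcal/mol; 0.4 kcal/mol or less is the move of eight gaps in ten; where the gap is called in the gas phase, in 43 pairs, the order holds in the conductor-like model of toluene in 42, turns in none and is too close to call in 1; the count takes in this pair too. As for a further pair of this class, the gap in the conductor-like model of toluene is usually found within 0.4 kcal/mol of the gap in the gas phase; a barrier by itself moves by 0.6 kcal/mol in the median, at least twice as far as a gap (0.2 kcal/mol); these numbers are on the change of medium alone, not on how true the continuum model is. Here the gap moves by 0.0 kcal/mol, which is within the allowance of 0.4 kcal/mol; the cyclopropyl member has the lower barrier in the gas phase and in the conductor-like model of toluene alike: the order holds.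

How often such an estimate holds was counted on some computed cases of the class; for further cases it may hold less often.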